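Start with what sits on or next to the reacting atoms. In `Cl[C:8]([CH:10]=[C:2]=[O:3])=[O:5]` the chlorine is on C8, and C8 also carries the carbonyl oxygen O5. C8 is joined to C10, a carbon with one hydrogen, and C10 is joined to C2, the ketene carbon, which ends in O3. Read along the chain, that gives four atoms in a row from O5 to C2. In `FC(F)(F)[C:4]#[CH:9]` the triple bond runs between C4 and C9. C4 carries the trifluoromethyl group and C9 carries a hydrogen. The two alkyne carbons differ, and the two ends of the chain differ as well: O5 is an oxygen, C2 a carbon.

Each alkyne carbon has to bond to one end of the chain for a ring to close, and that leaves two ways to line the partners up. One way is the path with the substituted carbon at ketene carbon: `Cl[C:8]([CH:10]=[C:2]=[O:3])=[O:5].FC(F)(F)[C:4]#[CH:9]>>FC(F)(F)[c:4]1[c:2](=[O:3])[cH:10][c:8](Cl)[o:5][cH:9]1`. Here O5-C9 forms and C2-C4 forms, and the product is `[O:3]=[c:2]1[cH:10][c:8](Cl)[o:5][cH:9][c:4]1C(F)(F)F`, with the trifluoromethyl group on the ring carbon bonded to C2. The other way is the path with the substituted carbon at acyl oxygen: `Cl[C:8]([CH:10]=[C:2]=[O:3])=[O:5].FC(F)(F)[C:4]#[CH:9]>>FC(F)(F)[c:4]1[o:5][c:8](Cl)[cH:10][c:2](=[O:3])[cH:9]1`. Here O5-C4 forms and C2-C9 forms, and the product is `[O:3]=[c:2]1[cH:10][c:8](Cl)[o:5][c:4](C(F)(F)F)[cH:9]1`, with the trifluoromethyl group on the ring carbon bonded to O5. On both paths the chlorine stays on C8, two new bonds form and no bond breaks.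

The forecaster reasoned that the pull of the trifluoromethyl group would leave C4 the nucleophilic alkyne carbon and C9 the acceptor. The forecaster judged that C2 would be the electrophilic end of the chain and O5 the nucleophilic one. It reasoned that the polarities would match best with C4 at C2 and C9 at O5. The forecaster thought that the trifluoromethyl group beside C2 would cost some repulsion, but it expected that this would count for less than the electronic match. The forecaster expected that the path with the substituted carbon at ketene carbon would have the lower barrier, and it guessed the size of the gap.

For the energies, the level is ωB97M-V/def2-TZVP//B3LYP-D3(BJ)/def2-SVP in the gas phase and the energies are given in electronic energy, unless something else is named; a barrier is counted from the separated molecules. On the order of the two barriers, the blind forecast that the substituted carbon at ketene carbon path would have the lower barrier holds: the barrier in electronic energy above the separated molecules at ωB97M-V/def2-TZVP//B3LYP-D3(BJ)/def2-SVP in the gas phase on the substituted carbon at acyl oxygen path, 26.4 kcal/mol, is higher than that on the substituted carbon at ketene carbon path, 24.9 kcal/mol. The blind forecast of 1.5 kcal/mol for the gap by which the substituted carbon at ketene carbon path would lie below the other, both barriers taken in electronic energy above the separated molecules at ωB97M-V/def2-TZVP//B3LYP-D3(BJ)/def2-SVP in the gas phase, came out exactly right, which counts as a hit.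

Now follow each path to its saddle point. One optimised structure has lengths of 2.11 Å for O5-C9 and 2.13 Å for C2-C4 at the transition state of the substituted carbon at ketene carbon path, and its rival has lengths of 2.13 Å for O5-C4 and 2.09 Å for C2-C9 at the transition state of the substituted carbon at acyl oxygen path. With both barriers in hand, the verdict can be stated: the substituted carbon at ketene carbon path is favoured over the substituted carbon at acyl oxygen path, of the paths computed. On the size of the gap, the barrier in electronic energy above the separated molecules at ωB97M-V/def2-TZVP//B3LYP-D3(BJ)/def2-SVP in the gas phase of the substituted carbon at acyl oxygen path lies 1.5 kcal/mol above that of the substituted carbon at ketene carbon path.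

What sets the two saddle points apart? By bond order is meant the Wiberg bond order in the IAO basis, at B3LYP-D3(BJ)/def2-SVP. On how far the forming bonds have come, the mean share of their change in bond order that the two forming bonds have made at the transition state of the substituted carbon at ketene carbon path, 25%, and that at the transition state of the substituted carbon at acyl oxygen path, 25%, are about the same. The next question is how evenly the two bonds share that change: the synchronicity at the transition state of the substituted carbon at ketene carbon path, 0.82, is larger than that at the transition state of the substituted carbon at acyl oxygen path, 0.75. As for the position along each path, the transition state is early in both paths. Now the two ring products as drawn: the reaction energy in electronic energy between the separate, relaxed molecules of the two sides at ωB97M-V/def2-TZVP//B3LYP-D3(BJ)/def2-SVP in the gas phase on the substituted carbon at ketene carbon path, -50.1 kcal/mol, is lower than that on the substituted carbon at acyl oxygen path, -48.4 kcal/mol. A second pair of barriers belongs here: the barrier in electronic energy above the separated molecules at B3LYP-D3(BJ)/def2-SVP in the gas phase on the substituted carbon at ketene carbon path, 17.8 kcal/mol, is lower than that on the substituted carbon at acyl oxygen path, 18.9 kcal/mol.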